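Question: for the rearrangement of `[H]/N=C(N)/C=C(/C)C(=C)C` into `CC1(N)CC1(C)C=C=N`, how high is the barrier, how long are the two carbon-nitrogen contacts at the saddle point, and where along the way does that saddle point lie?

The forecaster could see the two drawn structures, the list of bonds that change, and the method to be used. It could see no energy, no distance and no bond order. With labels the step reads `[H]/[N:4]=[C:5](/[CH:9]=[C:8](/C)[C:7](C)=[CH2:1])[NH2:10]>>C[C:7]1([NH2:10])[CH2:1][C:8]1(C)[CH:9]=[C:5]=[NH:4]`. In the reactant the amino nitrogen N10 is attached to C5, which also carries the imine nitrogen N4 and is joined through C9 to C8. C8 carries a methyl group and is joined to C7, and C7 carries a methyl group and the methylene end C1. In the product N10 is attached to C7, and C7, C1 and C8 make a three-membered ring, while C9, C5 and N4 stand in a cumulated chain. The C8-C1 bond forms, the C7-N10 bond forms, and the C5-N10 bond breaks. The C7-C1 bond drops to a single bond, as does C8-C9, and C5-C9 rises to a double bond.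

From these structures the forecaster reasoned that the product pays for a small ring and for a cumulated unit after giving up its conjugated chain. It therefore expected a product of high energy. The forecaster concluded that the transition state should be late, with the old bond from N10 to C5 expected to be stretched a good way. The new bond from N10 to C7 was expected to be on its way, though the forecaster guessed it would still be the longer of the two contacts. The forecaster thought that the methyl groups and N4 could offer some relief to charges building up. In the forecaster's view the geometric demand would weigh heavily, since the nitrogen would have to bridge from one carbon to the other while the chain ends close a ring. It expected a very high barrier for that reason.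

Now the calculation, starting with geometry. The reacting atoms form a ring of six atoms at the saddle point. The amino nitrogen starts from a C5-N10 distance of 1.38 Å at the reactant end of the path. The optimised saddle point has a C5-N10 distance of 1.59 Å at the transition state. On this breaking bond, the forecast of 2.05 Å for C5-N10 was 0.46 Å too long. The new contact of the same nitrogen shows a C7-N10 distance of 1.54 Å, on the way to a C7-N10 distance of 1.44 Å at the product end of the path. The blind forecast of 2.15 Å for C7-N10 at the transition state was 0.61 Å too long. The ring-closing carbons stand at a C8-C1 distance of 2.04 Å.

The next matter is how far each bond has changed. For this, bond orders are Wiberg bond orders in the IAO basis and charges are IAO charges, at B3LYP-D3(BJ)/def2-SVP. At the nitrogen, C7-N10 has covered 83% of the way to its product bond order at the transition state, while C5-N10 has covered 33% of the way to its product bond order. For the ring closure, C8-C1 has covered 53% of the way to its product bond order. Over all three, the three forming and breaking bonds have made 56% of their change in bond order on average. As to where the saddle point lies, the blind forecast that the transition state would be late does not hold: the saddle point is central.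

Energy comes last. Throughout, energies are given in electronic energy at ωB97M-V/def2-TZVP//B3LYP-D3(BJ)/def2-SVP in the gas phase, unless something else is named, and a barrier is counted from the minimum at the reactant end of the path. The two ends of the path are separated by a reaction energy in electronic energy between the minima at the two ends of the path at ωB97M-V/def2-TZVP//B3LYP-D3(BJ)/def2-SVP in the gas phase that comes to 24.6 kcal/mol. The climb to the saddle point comes out as a barrier of 62.4 kcal/mol in electronic energy above the minimum at the reactant end of the path at ωB97M-V/def2-TZVP//B3LYP-D3(BJ)/def2-SVP in the gas phase. For that height, the blind forecast of 62.0 kcal/mol for the barrier in electronic energy above the minimum at the reactant end of the path at ωB97M-V/def2-TZVP//B3LYP-D3(BJ)/def2-SVP in the gas phase was 0.4 kcal/mol too low, which counts as a hit.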